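`FC(F)(F)OC[C:6](COC(F)(F)F)=[O+:2][O-:4].[OH2:1]`

The reacting carbon C6 in `FC(F)(F)OC[C:6](COC(F)(F)F)=[O+:2][O-:4].[OH2:1]>>FC(F)(F)OC[C:6](COC(F)(F)F)([O:2][OH:4])[OH:1]` carries two identical arms, each a methylene group bonded to an oxygen that bears a trifluoromethyl group, and it has a double bond to O2.

The step drawn here, read from left to right, is an addition of the O-H bond of a single water or alcohol molecule across a carbonyl oxide, computed in the gas phase.

The left side holds two separate molecules. One is the carbonyl oxide `[O-:4][O+:2]=[C:6](COC(F)(F)F)COC(F)(F)F`, neutral overall, with a positive formal charge drawn on O2 and a negative one on O4, the end oxygen, whose one partner is O2. The other is water, `[OH2:1]`, whose oxygen O1 carries H1 and a second hydrogen. The right side holds one molecule, `[OH:4][O:2][C:6]([OH:1])(COC(F)(F)F)COC(F)(F)F`, drawn with no formal charges, and it contains every atom of the two molecules on the left. Two bonds are new in it: C6-O1 forms, and O4-H1 forms. O1-H1 is lost: H1 passes from O1 to O4. C6-O2 drops to a single bond. O1 now belongs to a hydroxyl group on C6. O4 now ends a hydroperoxy group, which is tied to C6 through O2. C6 has four single bonds in the product: to O1, to O2 and to the methylene carbons of the two arms. With two identical arms beside two different oxygen groups, C6 is no stereocentre.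

The comparison is of electronic energies in the gas phase; reaction energies are differences between the separate, relaxed molecules of the two sides; one set of geometries, optimised at B3LYP-D3(BJ)/def2-SVP, serves both levels. For this step the calculation gives a reaction energy of -48.1 kcal/mol at B3LYP/def2-SVP and of -50.3 kcal/mol at B3LYP-D3(BJ)/def2-SVP, a shift of -2.2 kcal/mol. Over 95 counted steps of this class, the shift has a median of -4.5 kcal/mol, eight of ten from -6.9 kcal/mol to -2.8 kcal/mol; this step is among those counted and lies over that span. On a further step of the class, the reaction energy at B3LYP-D3(BJ)/def2-SVP is estimated as the one at B3LYP/def2-SVP less 4.5 kcal/mol, give or take 2.4 kcal/mol, that span's farthest reach from its median; it is the shift's spread that the margin measures: how near either level comes to the true value is another matter. On this step: -48.1 kcal/mol less 4.5 kcal/mol gives -52.6 kcal/mol; the value computed at B3LYP-D3(BJ)/def2-SVP is -50.3 kcal/mol, 2.3 kcal/mol away, inside the margin; since the margin is the span's longer side, a step beyond the end nearer the median can still lie inside it.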